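`CCC(=O)[C:9](/[CH:6]=[CH:4]\[CH:1]=[CH2:3])=[CH2:7]`

In both reactions the same open chain of six carbons closes on itself. The two methylene ends, C3 and C7, are joined, and C3-C7 is the one bond that forms. Along the chain, C3-C1, C4-C6 and C9-C7 each drop to a single bond, and C1-C4 and C6-C9 each rise to a double bond. The product of each reaction holds a six-membered ring.

One thing differs: the group on C9. The propanoyl member, `[CH2:3]=[CH:1]/[CH:4]=[CH:6]\[C:9](=[CH2:7])C(=O)CC`, has C9 joined to a carbonyl carbon that bears an ethyl group. The phenoxy member, `[CH2:3]=[CH:1]/[CH:4]=[CH:6]\[C:9](=[CH2:7])Oc1ccccc1`, has C9 joined to an oxygen that bears a phenyl ring. C9 forms no new bond, yet it stands directly next to C7, one end of the forming bond, and C9-C7 and C6-C9, both of which change order, meet at it.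

This leaves several questions open. What does the exchange of one group for the other do to the barrier? Does the forming bond have a different length in the two transition states? Where on the path does each transition state lie, and how much energy does each reaction set free?

For the energies in this discussion, barriers are counted from the reactant at its lowest located minimum; unless something else is named they are given in electronic energy, in the gas phase, at ωB97M-V/def2-TZVP//B3LYP-D3(BJ)/def2-SVP. On the barrier itself, from the phenoxy member to the propanoyl member the barrier in electronic energy above the reactant at its lowest located minimum at ωB97M-V/def2-TZVP//B3LYP-D3(BJ)/def2-SVP in the gas phase goes down by 3.5 kcal/mol, from 29.3 kcal/mol to 25.8 kcal/mol.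

Now the transition states, beginning with the one new bond, whose end C7 is attached to the carbon carrying the group. In the optimised structures, C3-C7 at the transition state of the phenoxy member, 2.27 Å, and that bond at the transition state of the propanoyl member, 2.28 Å, are about the same.

How far has each member travelled toward its ring at the saddle point? For the terms used here, by bond order is meant the Wiberg bond order in the IAO basis, at B3LYP-D3(BJ)/def2-SVP. The calculation places the two saddle points as follows: the transition state of the propanoyl member is early, and the transition state of the phenoxy member is central.

Each step ends at the ring product, and at that end of the path the reaction energy in electronic energy between the separate, relaxed molecules of the two sides at ωB97M-V/def2-TZVP//B3LYP-D3(BJ)/def2-SVP in the gas phase for the propanoyl member, -25.0 kcal/mol, is lower than that for the phenoxy member, -21.7 kcal/mol.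

A final question concerns the method behind the geometries: what barriers does it give on its own? The barrier in electronic energy above the reactant at its lowest located minimum at B3LYP-D3(BJ)/def2-SVP in the gas phase for the phenoxy member, 26.9 kcal/mol, is higher than that for the propanoyl member, 22.3 kcal/mol.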